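A: Start at the reactant end, with every bond as drawn. The molecule is `O=[N+]([O-])c1cccc(/[CH:6]=[CH:4]/[CH2:9][O:3][C:2]#[N:5])c1`. A cyanate group hangs by its oxygen O3 on the methylene carbon C9. C9 is joined to C4, C4 is doubly bonded to C6, and C6 carries the nitrophenyl ring.

B: And the product?

A: It is `O=[N+]([O-])c1cccc([C@H:6]([N:5]=[C:2]=[O:3])[CH:4]=[CH2:9])c1`. Now C6 bears an isocyanate group through N5, and the double bond stands at the chain end, on C4 and C9. The whole change is `O=[N+]([O-])c1cccc(/[CH:6]=[CH:4]/[CH2:9][O:3][C:2]#[N:5])c1>>O=[N+]([O-])c1cccc([C@H:6]([N:5]=[C:2]=[O:3])[CH:4]=[CH2:9])c1`.

B: List the bonds, then.

A: N5-C6 forms. O3-C9 breaks. In the drawing C9-C4 rises to a double bond and C4-C6 drops to a single bond. Inside the migrating group C2-O3 rises to a double bond, while the triple bond N5-C2 goes down to a double one.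

B: Count the atoms involved: O3, C2, N5, C6, C4, C9. They close a loop.

A: Yes, at the transition state the reacting atoms form a ring of six atoms.

B: Then I have three questions. Do O3-C9 and N5-C6 change at once or in sequence? Where on the path does the transition state lie? How high is the barrier?

A: Two conventions before any number. On the energies, the level is B3LYP-D3(BJ)/def2-SVP in the gas phase and the energies are given in electronic energy, unless something else is named; a barrier is counted from the minimum at the reactant end of the path. On the bonds, bond orders are Wiberg bond orders in the IAO basis.

B: Agreed. Walk me along the path. What is there to look at on the way up?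

A: Look at the two ends of the allyl chain, at the oxygen on C9 and the nitrogen opposite C6. In the calculation, at 26% of the stretch of the path in which the bonds change the electronic energy at B3LYP-D3(BJ)/def2-SVP in the gas phase is 13.1 kcal/mol above the minimum at the reactant end of the path, with N5-C6 at 2.54 Å (bond order 0.12), O3-C9 at 1.99 Å (0.39).

B: Both bonds appear there with length and bond order, so I can compare them myself. How does the sequence come out for the path as a whole?

A: Computed over the full stretch, along the path O3-C9 changes before N5-C6.

B: And the saddle point, where is it?

A: As for its place, the transition state comes at 32% of the stretch of the path in which the bonds change.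

B: Then go beyond it. What do I look at on the product side?

A: The same two contacts again, now with attention on the nitrogen end at C6. The optimised path shows that at 74% of the stretch of the path in which the bonds change the electronic energy at B3LYP-D3(BJ)/def2-SVP in the gas phase is 1.8 kcal/mol above the minimum at the reactant end of the path, with N5-C6 at 1.86 Å (bond order 0.61), O3-C9 at 2.60 Å (0.04).

B: Does anything interrupt the path between those points, a resting place of some kind?

A: On that, the path runs in one stage.

B: Good. That leaves the height of the climb.

A: The path's own profile has a barrier in electronic energy above the minimum at the reactant end of the path at B3LYP-D3(BJ)/def2-SVP in the gas phase that comes to 13.4 kcal/mol.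

B: Is there a second opinion on that same geometry?

A: There is, and it yields a barrier in electronic energy above the minimum at the reactant end of the path at ωB97M-V/def2-TZVP//B3LYP-D3(BJ)/def2-SVP in the gas phase that comes to 18.2 kcal/mol.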